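Notes for later, on one cycloaddition step.

The forecaster saw the structures, the bonds that change, the level and the medium, and it saw no number from the calculation. The reaction as drawn is `CC[C:2]#[N+:8][CH2-:7].C[C:6](C)=[CH:3]C(=O)C(F)(F)F>>CC[C:2]1=[N:8][CH2:7][C:6](C)(C)[C@@H:3]1C(=O)C(F)(F)F`.

The step drawn here, read from left to right, is a 1,3-dipolar cycloaddition of a nitrile ylide to an alkene.

Partner A is `[CH2-:7][N+:8]#[C:2]CC`, which bears C2, C7 and N8, and partner B is `C[C:6](C)=[CH:3]C(=O)C(F)(F)F`, which bears C3 and C6.

Reading the drawing first. Partner A is a short chain: an ethyl group on C2, then N8, then the methylene end C7. N8 carries a formal positive charge and C7 a formal negative one. In partner B, C3 and C6 are joined by the double bond. C6 carries two methyl groups. C3 carries one hydrogen and a carbonyl group, and that carbonyl group bears a trifluoromethyl group. The product holds a five-membered ring. Going by the drawing, C2-C3 and C7-C6 are the two bonds that form, C3-C6 drops to a single bond, and C2 ends up doubly bonded to N8.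

Now the forecaster's line of thought, from those structures alone. The forecaster reasoned that partner A was a very reactive dipole. It reasoned that C7 was the nucleophilic end of that dipole and that C6 was the electrophilic end of the alkene. The forecaster thought the trifluoromethyl group would keep the alkene strongly electrophilic. The forecaster expected C7-C6 to be the leading bond and C2-C3 the lagging one. The two methyl groups on C6 should push against the approaching C7. That push should keep the leading bond from getting as short as it would at an unsubstituted end, and the lagging bond should stay longer still. The forecaster thought the barrier would be low with an alkene this poor in electrons, even after the penalty at C6. The forecaster reasoned that a stable product ring and a strongly exothermic step would place the transition state early. It expected both forming bonds to be long at that point. It guessed a value for the barrier and one for each forming bond.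

Now the optimised structure. The saddle point on this path carries a single imaginary frequency of 273i cm-1.

How long are the forming bonds there? Starting with the one at the methylene end, the optimised geometry has C7-C6 measuring 2.32 Å at the transition state. The forecast of 2.25 Å for C7-C6 came out 0.07 Å too short, which counts as a hit. The bond at the other end of the dipole comes in with C2-C3 measuring 2.64 Å. The forecast of 2.65 Å for C2-C3 came out 0.01 Å too long, which counts as a hit. For scale, the ring in the product has C7-C6 measuring 1.56 Å at the product end of the path and C2-C3 measuring 1.53 Å.

A note on terms before going on: by bond order is meant the Wiberg bond order in the IAO basis, by charge the IAO charge, at B3LYP-D3(BJ)/def2-SVP. The saddle point has C7-C6 with a bond order of 0.30 at the transition state and C2-C3 with a bond order of 0.12. Of the bonds already present in the partners, the same structure has C3-C6 with a bond order of 1.49 and C7-N8 with a bond order of 1.38. How much of the way have the forming bonds travelled? C7-C6 has made 30% of its change in bond order, and C2-C3 has made 12% of its change in bond order. On average the two forming bonds stand at 21% of their change in bond order. The blind forecast that the transition state would be early holds: the saddle point is early.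

Now the motion across the saddle point. C7-C6 makes up 91% of the stretching of the two forming bonds in the imaginary mode, and C2-C3 makes up 9% of the stretching of the two forming bonds in the imaginary mode.

How much charge has crossed between the partners at that point? Partner A has given up 0.26 e of charge at the transition state, and partner B has taken up 0.26 e of charge at the transition state.

On the orbital side, the calculation has the HOMO of partner A at -5.3 eV at B3LYP-D3(BJ)/def2-SVP and the LUMO of partner B at -2.3 eV at B3LYP-D3(BJ)/def2-SVP. The gap from the HOMO of partner B to the LUMO of partner A at B3LYP-D3(BJ)/def2-SVP, 7.4 eV, is larger than the gap from the HOMO of partner A to the LUMO of partner B at B3LYP-D3(BJ)/def2-SVP, 3.0 eV.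

Energies come last in these notes. What follows is electronic energy at ωB97M-V/def2-TZVP on geometries from B3LYP-D3(BJ)/def2-SVP in the gas phase, with each barrier counted from the complex of the two partners, wherever nothing else is named. What does it cost to bring the partners into their saddle-point shapes? Here, the electronic distortion energy of partner A at B3LYP-D3(BJ)/def2-SVP in the gas phase, 10.7 kcal/mol, is larger than that of partner B, 7.1 kcal/mol. Against that stands an electronic interaction energy of -23.1 kcal/mol between the two distorted partners at the transition state at B3LYP-D3(BJ)/def2-SVP in the gas phase. Across the step as a whole comes a reaction energy of -66.9 kcal/mol between the minima at the two ends of the path, in electronic energy at ωB97M-V/def2-TZVP//B3LYP-D3(BJ)/def2-SVP in the gas phase.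

That leaves the climb to the saddle point. On the geometries optimised at B3LYP-D3(BJ)/def2-SVP, the saddle point's and those of the minima on both sides, the barrier in electronic energy above the complex of the two partners in the gas phase comes to 4.6 kcal/mol at B3LYP-D3(BJ)/def2-SVP, 5.8 kcal/mol at B3LYP/6-31G(d), 4.6 kcal/mol at M06-2X/6-311+G(d,p), 6.2 kcal/mol at ωB97X-D/def2-SVP and 5.3 kcal/mol at ωB97M-V/def2-TZVP. The blind forecast of 10.0 kcal/mol for the barrier in electronic energy above the complex of the two partners at ωB97M-V/def2-TZVP//B3LYP-D3(BJ)/def2-SVP in the gas phase came out 4.7 kcal/mol too high.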